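`[H]/N=C\[N:9](N)[CH2:3][CH3:8]`

Look at the bonds you have to make and break around C3, H3 and C8 in `[H]/N=C\[N:9](N)[CH2:3][CH3:8]>>[H]/N=C\[N+:9](N)=[C-:3]\[H].[CH4:8]`. Sorted by what happens to the bonds, this step stands with steps that start from one molecule, from two public data sets, recomputed alike, in which likewise a carbon-hydrogen bond forms, a carbon-carbon bond breaks, a carbon-hydrogen bond breaks and a carbon-nitrogen single bond becomes a double bond. The class takes in which changing bonds share an atom and leaves out all else in a structure; in size the members go up to 10 non-hydrogen atoms.

What are you starting from? The reactant is `[H]/N=C\[N:9](N)[CH2:3][CH3:8]`, one molecule in which N9 carries three groups: an amino group, an ethyl group, and a carbon that bears one hydrogen and a double bond to a nitrogen with its own hydrogen. Watch the ethyl group: C3 is its methylene end, bonded to N9, and C8 is its methyl end. H3 is one of the two hydrogens on C3.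

What has to happen? C8-H3 forms, and C8 leaves as methane, `[CH4:8]`. C3-H3 breaks, and C3-C8 breaks. C3-N9 rises to a double bond. What is new in the other product, `[H]/[C-:3]=[N+:9](N)/C=N\[H]`? C3 now bears one hydrogen and a formal negative charge, and N9 bears a formal positive charge. And the saddle point? There C3, H3 and C8 form a three-membered ring, and N9 lies outside it.

Barriers from the minimum at the reactant end of the path, in electronic energy, in the gas phase, on geometries optimised at B3LYP-D3(BJ)/def2-SVP. At B3LYP-D3(BJ)/def2-SVP this step's barrier is 79.3 kcal/mol, at ωB97M-V/def2-TZVP 83.1 kcal/mol: a move by +3.8 kcal/mol. For that change the class's median is +5.3 kcal/mol over 94 steps computed alike; eight of ten lie between +0.8 kcal/mol and +9.3 kcal/mol; this step lies inside that span. With the median of the class added, the barrier at B3LYP-D3(BJ)/def2-SVP met the one at ωB97M-V/def2-TZVP within 4.5 kcal/mol in eight of ten or more of the counted steps; the same sum and allowance serve for a next step computed alike. With nothing added this step's barriers at B3LYP-D3(BJ)/def2-SVP and at ωB97M-V/def2-TZVP lie 3.8 kcal/mol apart; the class's median added gives a sum of 84.6 kcal/mol, 1.5 kcal/mol away: within the allowance. This step belongs to the 94 steps counted.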